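`COC(=O)[C:6]([CH2:7][CH2:5][C:8](OC)=[CH2:1])=[CH2:3]`

Start with what the drawing offers. C6 carries the ester group, and C8 carries the methoxy group. C6 is doubly bonded to the methylene end C3 and singly bonded to C7. C8 is doubly bonded to the methylene end C1 and singly bonded to C5. C5 and C7 are bonded to each other, so the six carbons form an open chain with a substituted carbon at the second place from each end. The step as drawn is `COC(=O)[C:6]([CH2:7][CH2:5][C:8](OC)=[CH2:1])=[CH2:3]>>COC(=O)[C:6](=[CH2:7])[CH2:3][CH2:1][C:8](OC)=[CH2:5]`.

What has to change? C1-C3 forms and C5-C7 breaks. C8-C5 rises to a double bond, and C7-C6 rises to a double bond. C1-C8 drops to a single bond, and C6-C3 drops to a single bond. The step drawn here, read from left to right, is a Cope rearrangement. The molecules on the two sides of this step are the same, though atoms have changed places: the step is degenerate.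

The saddle point and the minima on both sides were optimised at B3LYP-D3(BJ)/def2-SVP, and at the saddle point the reacting atoms form a ring of six atoms, a chair. Every other level here is a single point on those structures. A sceptic has to ask three things. How high is the barrier at the level of the optimisation? What does each single point give? How far does each one stand from that reference?

Unless something else is named, barriers are counted from the reactant at its lowest located minimum and given in electronic energy, in the gas phase, at B3LYP-D3(BJ)/def2-SVP. The first number to ask for is a barrier of 26.0 kcal/mol above the reactant at its lowest located minimum, in electronic energy at B3LYP-D3(BJ)/def2-SVP in the gas phase.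

The structures stay as they are for the next question, and the first single point brings a barrier of 24.9 kcal/mol above the reactant at its lowest located minimum, in electronic energy at B3LYP-D3(BJ)/6-31G(d)//B3LYP-D3(BJ)/def2-SVP in the gas phase. The second, on the same basis set as that one, brings a barrier of 28.2 kcal/mol above the reactant at its lowest located minimum, in electronic energy at M06-2X/6-31G(d)//B3LYP-D3(BJ)/def2-SVP in the gas phase. A third single point yields a barrier of 23.5 kcal/mol above the reactant at its lowest located minimum, in electronic energy at PBE0-D3(BJ)/def2-SVP//B3LYP-D3(BJ)/def2-SVP in the gas phase. The fourth yields a barrier of 29.1 kcal/mol above the reactant at its lowest located minimum, in electronic energy at ωB97X-D/6-311+G(d,p)//B3LYP-D3(BJ)/def2-SVP in the gas phase.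

Now the two ends of the step. What separates them in energy? The reference level has a -0.8 kcal/mol reaction energy between the reactant and the product, each at its lowest located minimum, in electronic energy at B3LYP-D3(BJ)/def2-SVP in the gas phase. In the order used for the barriers, the first single point has a -0.8 kcal/mol reaction energy between the reactant and the product, each at its lowest located minimum, in electronic energy at B3LYP-D3(BJ)/6-31G(d)//B3LYP-D3(BJ)/def2-SVP in the gas phase. Next comes a -0.6 kcal/mol reaction energy between the reactant and the product, each at its lowest located minimum, in electronic energy at M06-2X/6-31G(d)//B3LYP-D3(BJ)/def2-SVP in the gas phase. Then comes a -0.7 kcal/mol reaction energy between the reactant and the product, each at its lowest located minimum, in electronic energy at PBE0-D3(BJ)/def2-SVP//B3LYP-D3(BJ)/def2-SVP in the gas phase. The fourth has a -0.7 kcal/mol reaction energy between the reactant and the product, each at its lowest located minimum, in electronic energy at ωB97X-D/6-311+G(d,p)//B3LYP-D3(BJ)/def2-SVP in the gas phase.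

That leaves the third question, the distance of each barrier from the reference, in the same order as before. With B3LYP-D3(BJ)/def2-SVP as the reference, B3LYP-D3(BJ)/6-31G(d)//B3LYP-D3(BJ)/def2-SVP gives a barrier, counted from the reactant at its lowest located minimum, that is 1.1 kcal/mol lower, in electronic energy in the gas phase. Next, with B3LYP-D3(BJ)/def2-SVP as the reference, M06-2X/6-31G(d)//B3LYP-D3(BJ)/def2-SVP gives a barrier, counted from the reactant at its lowest located minimum, that is 2.2 kcal/mol higher, in electronic energy in the gas phase. Then, with B3LYP-D3(BJ)/def2-SVP as the reference, PBE0-D3(BJ)/def2-SVP//B3LYP-D3(BJ)/def2-SVP gives a barrier, counted from the reactant at its lowest located minimum, that is 2.5 kcal/mol lower, in electronic energy in the gas phase. Finally, with B3LYP-D3(BJ)/def2-SVP as the reference, ωB97X-D/6-311+G(d,p)//B3LYP-D3(BJ)/def2-SVP gives a barrier, counted from the reactant at its lowest located minimum, that is 3.1 kcal/mol higher, in electronic energy in the gas phase.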